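`C1N=C(NC1)[CH2:3][NH:11][c:4]1ccc[cH:1][c:7]1-[c:9]1[n:2]([CH2:5]CC)nc[n:6]1`

I begin at C9-C7, the bond that joins the two rings. The whole molecule is `C1N=C(NC1)[CH2:3][NH:11][c:4]1ccc[cH:1][c:7]1-[c:9]1[n:2]([CH2:5]CC)nc[n:6]1`. Both geometries and energies were taken from the neural network potential OrbMol v2. On one side of that bond I see a five-membered triazole ring with three nitrogens, and N2 and N6 flank C9. Going round from N2, I meet a further nitrogen, then a carbon, then N6. On the other side I see a benzene ring, and C1 and C4 flank C7. The motion is the passage of two linked aromatic rings through a common plane. I note that start and end are drawn alike, and every bond stays in place along the way.

Now I read the neighbours of the axis. Next to the axis, C4 bears a nitrogen substituent, C1 bears a hydrogen, N2 bears a methylene carbon and N6 is bare. That methylene opens a propyl chain, and it holds H5. C1 holds H1. N11 holds H11 and also C3, a methylene that leads to a second five-membered ring, an imidazoline with two nitrogens. I think of this whole group as the side arm.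

The drawing leaves several things open. How far out of the plane do the rings sit at the start? Which edge meets which as they go through? What gets tight on each edge? Does the axis bond itself change? Does the side arm stay still? What does the passage cost, and do the two ends lie level?

I take the edges first. Going through the plane brings N2 past C1 and N6 past C4. I follow the angle next. The twist about C9-C7 moves from about 50° at the start to 0° at the saddle and to about 50° at the end. The dihedral angle N2-C9-C7-C4 is 180° at the transition state. Now I look for the tight spots. Where N2 passes C1, H5···H1 closes to 1.88 Å in the transition structure. On the edge where N6 faces C4, the closest contact at the saddle point is N6···H11 at 1.85 Å. I check the hinge as well. C9-C7 moves from 1.47 Å through 1.48 Å at the transition state to 1.47 Å. At the start the angle C9-C7-C1 is 120°, at the saddle point 122°, at the end 121°. Then I glance at the side arm. C4-N11 turns as well on the way.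

The potential imitates ωB97M-V with def2-TZVPD. Now I come to the cost. The measure is gas-phase electronic energy, from the starting form. The path crests at a saddle point 3.8 kcal/mol above the start. The path began from a single initial conformer. Counted from the start, the final form is 1.1 kcal/mol higher. I also note a return barrier of 2.7 kcal/mol. Only this passage was computed, not the one that brings N2 past C4.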